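Let us take the structures slowly, and here is the drawing on our board: `c1c(ccc([C@@H]2[N:5]([C@@H](c3ccc(cc3)C)[C@H](S(=O)([C@H]2C(=O)OCC)=O)C(=O)OCC)CCC[CH2:4][Br:2])c1)C>>C(=O)([C@@H]1[C@H](c2ccc(C)cc2)[N+:5]2(CCC[CH2:4]2)[C@H]([C@@H](S1(=O)=O)C(=O)OCC)c1ccc(C)cc1)OCC.[Br-:2]`.

The forecaster reasoned that a neutral molecule would give a separated cation and anion here. It argued that nothing in the gas phase would stabilise those growing charges, and it expected the barrier to reflect that. The forecaster judged N5 a poor nucleophile. It reasoned that the sulfone and ester groups pulled electron density from N5, and it expected a quaternary centre between two tolyl-bearing carbons to cost energy. These factors should raise the barrier. The forecaster reasoned that other factors would offset them. It thought the four-carbon tether could reach a nearly collinear approach. To the forecaster, the departing bromide could gain stabilisation from nearby polarised carbon-hydrogen bonds and from the positive end of the forming ion pair. The polarisable aryl rings should help as well. The forecaster weighed these factors, and it guessed one figure for the barrier. It expected C4-Br2 to be strongly stretched, and it reasoned that this stretch would reflect substantial ionisation. It expected N5-C4 to be longer than a finished ammonium bond, with hindrance keeping it from being shorter.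

Now we turn to the board itself. The step is a displacement of bromide by an amine of the same chain, which closes a ring. The reactant holds a six-membered ring with a sulfone sulfur in it. The product has a second ring of five atoms, and that ring shares the nitrogen with the first. The drawn product carries a formal positive charge on nitrogen, beside a bromide anion. Two bonds change: N5-C4 forms and C4-Br2 breaks.

The source of the energies and geometries is a neural network potential, OrbMol v2. Gas-phase electronic energy is meant, counted from the minimum at the start of the path. We also agree that the bond orders are Wiberg values, by GFN2-xTB.

How high is the climb? The calculation yields a barrier of 30.0 kcal/mol. The blind guess of 29.0 kcal/mol for the barrier lies 1.0 kcal/mol under the calculated value. For the ring closure as a whole we write down a 14.5 kcal/mol reaction energy between the two end minima, where the products stay together as an ion pair. A single starting conformer stands behind the barrier.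

Now the geometry, and we take the bromine side with our marker. Here we write a C4-Br2 distance of 1.96 Å at the path's start and a C4-Br2 distance of 2.56 Å at the saddle point. The guess of 2.60 Å for C4-Br2 is 0.04 Å longer than the calculated value. The same bond shows C4-Br2 with a bond order of 0.52.

Across the carbon, on the nitrogen side, we have N5-C4 with a bond order of 0.34. We note N5-C4 measuring 1.54 Å at the end of the path and an N5-C4 distance of 2.02 Å at the saddle. The guess of 2.05 Å for N5-C4 is 0.03 Å longer than the calculated value. The potential mimics ωB97M-V/def2-TZVPD. The reaction energy is uphill only because nothing solvates the ions in the gas phase: in a polar solvent such a ring closure runs downhill, to the ammonium salt.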